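Start at the reactant end of the path, with the reaction as drawn: `[H]/[O+:5]=[C-:9]\[CH:8](C)[C:3](=O)C(C)C>>CC(C)[C:3](=O)/[C:9]([OH:5])=[CH:8]\C`. On the left, C9 has just two neighbours, O5 and C8. It is drawn with a double bond to O5, a formal minus charge on C9 and a formal plus charge on O5, and O5 bears one hydrogen. C8 carries a hydrogen, a methyl group, C9 and C3. C3 is a carbonyl carbon that also bears an isopropyl group. On the right the formal charges are gone. O5 is now a hydroxyl oxygen on C9, C9 and C8 are joined by a double bond, and C8 keeps its methyl group and its hydrogen. The acyl unit, meaning C3 with its oxygen and its isopropyl group, now stands on C9.

Laying the two drawings side by side gives four bonds to follow. C3-C9 forms and C3-C8 breaks, so the acyl unit moves from one carbon to its neighbour. C9-O5 drops to a single bond. C9-C8 rises to a double bond.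

Open questions for this step. How high is the barrier? Where along the path does the transition state lie? Do C3-C9 and C3-C8 change together, or one after the other?

Two conventions to keep straight when I reread this. Unless something else is named, an energy here is an electronic energy at B3LYP-D3(BJ)/def2-SVP in the gas phase, and a barrier is counted from the minimum at the reactant end of the path. Also, the bond orders are of Wiberg's kind, in the IAO basis and the charges are IAO charges.

The thing to look at in the molecule is C3, with its old partner C8 on one side and its new partner C9 on the other. 2% into the stretch of the path in which the bonds change, the electronic energy at B3LYP-D3(BJ)/def2-SVP in the gas phase stands at 5.9 kcal/mol above the minimum at the reactant end of the path; C3-C9 is 2.26 Å long (bond order 0.07), C3-C8 is 1.58 Å long (0.87).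

Where does the transition state lie? The transition state lies at 40% of the stretch of the path in which the bonds change. At that spot, look again at the two contacts of C3, to C8 and to C9, and at the bond order of each. 40% into the stretch of the path in which the bonds change, the electronic energy at B3LYP-D3(BJ)/def2-SVP in the gas phase stands at 16.7 kcal/mol above the minimum at the reactant end of the path; C3-C9 is 1.94 Å long (bond order 0.42), C3-C8 is 1.83 Å long (0.55). At 40% of that stretch the path is not yet at its end: the energy there lies 66.4 kcal/mol above the minimum at the product end of the path. The calculation gives a reaction energy in electronic energy between the minima at the two ends of the path at B3LYP-D3(BJ)/def2-SVP in the gas phase that comes to -49.7 kcal/mol.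

How high is the climb to the saddle point? The climb comes out as a barrier in electronic energy above the minimum at the reactant end of the path at B3LYP-D3(BJ)/def2-SVP in the gas phase that comes to 16.7 kcal/mol. Beside it stands a barrier in electronic energy above the minimum at the reactant end of the path at ωB97M-V/def2-TZVP//B3LYP-D3(BJ)/def2-SVP in the gas phase that comes to 19.1 kcal/mol.

Is the transition state early, central or late? Judged by how far the bond changes have come, the transition state is central.

Now the two bonds at the moving carbon, C3. How do they compare at the saddle point? C3-C8 and C3-C9 are about equally far along at the transition state. And where along the path does each reach the middle of its change? C3-C9 reaches half of its change at 45% of the stretch of the path in which the bonds change, and C3-C8 reaches half of its change at 46% of that stretch.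

Last question for these notes: does the path divide into separate stages? Along the path the bonds change in one stage.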